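What can you read from this step just by looking at its structures? Start with the groups at the reacting atoms in the step as drawn: `COC(=O)c1ccc([CH2:4][S:8][S@@:3](C)=[O:5])cc1>>COC(=O)c1ccc([CH:4]=[S:8])cc1.C[S:3][OH:5]`. The step drawn here, read from left to right, is a syn elimination of a thiosulfinate over five centres, giving a thiocarbonyl compound and a sulfenic acid.

The left side is a single molecule, the thiosulfinate. C4 is a methylene carbon: it bears H4 and a second hydrogen, it is bonded to S8, and it is attached to a benzene ring that carries a methyl ester group para to C4. S8 is bonded to C4 and S3 and to nothing else. S3 bears a methyl group and O5, joined by a drawn double bond, and S3 is drawn with a defined configuration. The five centres are H4, C4, S8, S3 and O5, and at the transition state they form a ring of five atoms.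

The right side has two separate molecules. One is the thiocarbonyl compound: its benzene ring bears the methyl ester group and, para to it, C4, which carries one hydrogen and is doubly bonded to S8. The other is the sulfenic acid, a small molecule in which S3 bears the methyl group and O5, and O5 bears the former H4.

New on the right side is the H4-O5 bond: H4 leaves C4 and passes to O5. Gone are the H4-C4 bond and the S8-S3 bond. The C4-S8 bond rises to a double bond, and the S3-O5 bond drops to a single bond.

By reaction energy is meant the difference between the separate, relaxed molecules of the two sides; all energies are electronic energies in the gas phase; the geometries come from B3LYP-D3(BJ)/def2-SVP and stay the same at both levels. From B3LYP-D3(BJ)/def2-SVP to ωB97M-V/def2-TZVP this step's reaction energy goes from 13.5 kcal/mol to 19.5 kcal/mol; the shift is +6.0 kcal/mol. For this class (83 counted steps), the shift has a median of +4.9 kcal/mol, eight of ten from +2.8 kcal/mol to +6.3 kcal/mol; this step, one of those counted, lies inside that span. Given a further step of the class, the class's rule gives that step's reaction energy at ωB97M-V/def2-TZVP as the one at B3LYP-D3(BJ)/def2-SVP plus 4.9 kcal/mol, give or take 2.1 kcal/mol, that span's farthest reach from its median; such a margin covers the move from one level to the other and says nothing of the error left at the second. This step by the rule: 13.5 kcal/mol plus 4.9 kcal/mol comes to 18.4 kcal/mol; the value computed at ωB97M-V/def2-TZVP is 19.5 kcal/mol; the difference, 1.1 kcal/mol, is inside the margin.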